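How do two hydrogens get from an amine borane onto the carbonyl group of this molecule, and what does the path look like on the way?

Good question. The place to begin is the reactant end of the path, where each bond still stands as drawn. Here is the reaction with its labels: `[BH3-:7][NH3+:4].COC[C:2](c1ccc(F)cc1)=[O:8]>>[BH2:7][NH2:4].COC[C@@H:2](c1ccc(F)cc1)[OH:8]`. As drawn, from left to right, this step is a transfer of two hydrogens from an amine borane to a carbonyl group.

Let us read the left side slowly. In `[BH3-:7][NH3+:4]`, boron B7 is joined to nitrogen N4. B7 carries three hydrogens, and one of them is named H7. N4 also carries three hydrogens, and one of them is named H4. As drawn, B7 bears a formal negative charge and N4 a formal positive one. In `COC[C:2](c1ccc(F)cc1)=[O:8]`, carbon C2 is doubly bonded to oxygen O8, and it also holds a methoxymethyl group and a fluorinated benzene ring.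

Now read the right side. The former H7 stands on C2 and the former H4 stands on O8, while B7 and N4 carry no formal charges. So H4-O8 forms, H7-C2 forms, H4-N4 breaks and B7-H7 breaks, and C2-O8 drops to a single bond.

Before we walk along the path, two conventions. Unless something else is named, an energy here is an electronic energy at B3LYP-D3(BJ)/def2-SVP in the gas phase, and a barrier is counted from the complex of the two partners. The bond orders are of Wiberg's kind, in the IAO basis.

The bonds to look at here are the two at H4 and the two at H7: at 2% of the stretch of the path in which the bonds change the electronic energy at B3LYP-D3(BJ)/def2-SVP in the gas phase is 8.3 kcal/mol above the complex of the two partners, with H4-O8 at 1.67 Å (bond order 0.10), H7-C2 at 2.00 Å (0.07), H4-N4 at 1.04 Å (0.80), B7-H7 at 1.22 Å (0.89).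

Where does the transition state lie? The transition state comes at 36% of the stretch of the path in which the bonds change, and judged by how far the bond changes have come, the transition state is early. How high does it stand? The calculation gives a 13.7 kcal/mol barrier in electronic energy above the complex of the two partners at B3LYP-D3(BJ)/def2-SVP in the gas phase. Beside that stands a 16.4 kcal/mol barrier in electronic energy above the complex of the two partners at ωB97M-V/def2-TZVP//B3LYP-D3(BJ)/def2-SVP in the gas phase.

Do the two bonds at H4 change together or one after the other? Along the path H4-O8 and H4-N4 change together. Along the path the bonds change in one stage. Where along the stretch is each of these two bonds half changed? H4-O8 is half changed at 42% of the stretch of the path in which the bonds change, and H4-N4 is half changed at 42% of that stretch.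

And how do the two bonds at H7 stand at the transition state? At the transition state, B7-H7 and H7-C2 are about equally far along. Of the two breaking bonds, which has come further there? B7-H7 is further along than H4-N4 at the transition state. How do H4-O8 and B7-H7 compare at that same point? At the transition state, H4-O8 is less advanced than B7-H7.

Look again at H4 and H7, now with O8 and C2 in view: at 99% of the stretch of the path in which the bonds change the electronic energy at B3LYP-D3(BJ)/def2-SVP in the gas phase is 6.0 kcal/mol below the complex of the two partners, with H4-O8 at 0.97 Å (bond order 0.80), H7-C2 at 1.11 Å (0.85), H4-N4 at 1.97 Å (0.07), B7-H7 at 1.91 Å (0.07). The point at 99% of that stretch is not the path's end: its energy stands 6.6 kcal/mol above the minimum at the product end of the path. For this step the calculation finds a reaction energy in electronic energy between the minima at the two ends of the path at B3LYP-D3(BJ)/def2-SVP in the gas phase that comes to -12.6 kcal/mol.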